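`c1coc(/[CH:3]=[CH:8]/[CH:6]=[CH2:7])c1.CO/[CH:9]=[CH:5]/C#N`

Notes on the group swap, for later. What stays the same in both reactions: the partner `CO/[CH:9]=[CH:5]/C#N`, with the methoxy group on C9 and the cyano group on C5, and the four diene carbons C3, C8, C6 and C7. The two reactions as drawn are `c1coc(/[CH:3]=[CH:8]/[CH:6]=[CH2:7])c1.CO/[CH:9]=[CH:5]/C#N>>CO[C@H:9]1[CH2:7][CH:6]=[CH:8][C@H:3](c2ccco2)[C@@H:5]1C#N` and `C1CC1/[CH:3]=[CH:8]/[CH:6]=[CH2:7].CO/[CH:9]=[CH:5]/C#N>>CO[C@H:9]1[CH2:7][CH:6]=[CH:8][C@H:3](C2CC2)[C@@H:5]1C#N`. In each one, two bonds form, C7-C9 and C3-C5, and C6-C8 rises to a double bond. C9-C5, C3-C8 and C6-C7 drop to single bonds in the same step. The product ring has six carbons: C3 and C5 are neighbours, and C7 is joined to C9. In both reactions the reacting atoms form a ring of six at the transition state, and the shape is endo.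

What differs is the group on C3: 2-furyl in one reaction, cyclopropyl in the other. C3 is a reacting atom, one that gains a bond, and the group sits directly on it. C7, at the other end of the diene, carries no group.

Open questions. How high is each barrier? Does the swap touch C3-C5 alone, or C7-C9 as well? How evenly do the two new bonds grow in each member? Where does each step end?

Energies first. The setting, unless another is named: electronic energy, ωB97M-V/def2-TZVP//B3LYP-D3(BJ)/def2-SVP, the gas phase, with a barrier measured from the separated molecules. Going across the pair, from the cyclopropyl member to the 2-furyl member the barrier in electronic energy above the separated molecules at ωB97M-V/def2-TZVP//B3LYP-D3(BJ)/def2-SVP in the gas phase goes up by 2.0 kcal/mol, from 23.7 kcal/mol to 25.7 kcal/mol.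

Now the two transition states, side by side. Here by bond order is meant the Wiberg bond order in the IAO basis, at B3LYP-D3(BJ)/def2-SVP. For the overall position on the path, the transition state is early in both members.

The group stands on C3. The bond to look at next is C3-C5. For this bond, the share of its change in bond order that C3-C5 has made at the transition state of the cyclopropyl member, 34%, is larger than that at the transition state of the 2-furyl member, 28%. Then the other new bond, C7-C9, where the share of its change in bond order that C7-C9 has made at the transition state of the 2-furyl member, 51%, is larger than that at the transition state of the cyclopropyl member, 41%. Within the furan-bearing system, at the transition state of the 2-furyl member, C7-C9 is further along than C3-C5. Over both new bonds, the mean share of their change in bond order that the two forming bonds have made at the transition state of the cyclopropyl member, 37%, and that at the transition state of the 2-furyl member, 39%, are about the same.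

How evenly do the two bonds change? The synchronicity at the transition state of the 2-furyl member, 0.71, is smaller than that at the transition state of the cyclopropyl member, 0.90.

Where does each step end? The reaction energy in electronic energy between the separate, relaxed molecules of the two sides at ωB97M-V/def2-TZVP//B3LYP-D3(BJ)/def2-SVP in the gas phase for the cyclopropyl member, -39.7 kcal/mol, is lower than that for the 2-furyl member, -36.2 kcal/mol.

Finally, the barriers at the geometry's own level: the barrier in electronic energy above the separated molecules at B3LYP-D3(BJ)/def2-SVP in the gas phase for the 2-furyl member, 19.7 kcal/mol, is higher than that for the cyclopropyl member, 18.3 kcal/mol.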